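A: The forecaster thought first of a tertiary amine that would have to expel a hydrogen molecule with no reagent to help it. The starting cage is `CN1[C@H]2[C@H]3C[C@@H]1[C@H]32`, written with labels `C1[C@@H]2[C@@H]3[C@H]1[C@@H:7]3[N:4]2[CH3:1]`.

B: Which atoms take part?

A: N4 carries the methyl carbon C1 and the ring carbon C7. C1-H1 breaks, C7-H7 breaks, and H1-H7 forms. What remains is `[CH2-:1][N+:4]1=[C:7]2[C@H]3[C@@H]2C[C@H]31`, with a positive formal charge on N4 and a negative one on C1, beside `[H][H]`.

B: And the ring of reacting atoms?

A: H1, C1, N4, C7 and H7 make a ring of five atoms at the transition state.

B: How did the forecaster get from there to a barrier?

A: The forecaster reasoned that two strong bonds to hydrogen would be given up while the new bond between the hydrogens would be only partly made at the top. It thought the charge-separated product would offer no relief. It reasoned that a double bond at a cage carbon should add to the cost. The forecaster expected a barrier typical of unassisted loss of hydrogen from saturated carbon, pushed up somewhat by the cage.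

B: And the look of the saddle point?

A: The forecaster reasoned that a strongly uphill step should put the transition state toward the product side. It expected C1-H1 to be much stretched there, and it expected H1-H7 to be close to the length in a free hydrogen molecule.

B: Now the calculation. What are the starting lengths?

A: The calculation gives a C1-H1 distance of 1.10 Å at the reactant end of the path and a C7-H7 distance of 1.09 Å.

B: And at the saddle point?

A: There it gives 0.92 Å for H1-H7 and 1.93 Å for C1-H1 and 1.56 Å for C7-H7 at the transition state. For reference, the released molecule shows an H1-H7 distance of 0.77 Å at the product end of the path.

B: How do the two breaking bonds compare?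

A: C1-H1 at the transition state, 1.93 Å, is longer than C7-H7, 1.56 Å.

B: I would like bond orders too. On what definition?

A: Here bond orders are Wiberg bond orders in the IAO basis and charges are IAO charges, at B3LYP-D3(BJ)/def2-SVP. By that count, the three forming and breaking bonds have made 65% of their change in bond order on average at the transition state. As for the course of the path, along the path the bonds change in one stage.

B: Then the energy. What is the convention?

A: Throughout, energies are given in electronic energy at ωB97M-V/def2-TZVP//B3LYP-D3(BJ)/def2-SVP in the gas phase, unless something else is named, and a barrier is counted from the minimum at the reactant end of the path. The calculation gives a 107.5 kcal/mol barrier in electronic energy above the minimum at the reactant end of the path at ωB97M-V/def2-TZVP//B3LYP-D3(BJ)/def2-SVP in the gas phase.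

B: And the other end of the path?

A: The calculation gives a reaction energy of 79.4 kcal/mol in electronic energy between the minima at the two ends of the path at ωB97M-V/def2-TZVP//B3LYP-D3(BJ)/def2-SVP in the gas phase.

B: Go through the guesses. The height?

A: On the height: the blind forecast of 92.0 kcal/mol for the barrier in electronic energy above the minimum at the reactant end of the path at ωB97M-V/def2-TZVP//B3LYP-D3(BJ)/def2-SVP in the gas phase came out 15.5 kcal/mol too low.

B: The place of the saddle point?

A: On that, the blind forecast that the transition state would be late holds: the saddle point is late.

B: The new bond?

A: For the length between the two hydrogens, the blind forecast of 0.95 Å for H1-H7 at the transition state came out 0.03 Å too long, which counts as a hit.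

B: And the methyl side?

A: For that length, the forecast of 1.55 Å for C1-H1 came out 0.38 Å too short.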